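Bonds to make in `COC(=O)Oc1cccc([C:3]#[N+:2][S-:8])c1.Br[C:1]#[CH:7]>>COC(=O)Oc1cccc(-[c:3]2[n:2][s:8][cH:7][c:1]2Br)c1`: C3-C1 and S8-C7. As drawn, from left to right, this step is a 1,3-dipolar cycloaddition of a nitrile sulfide to an alkyne.

Note to self, left partner first. The nitrile sulfide is a chain of three atoms: C3 is triple-bonded to N2, and N2 is singly bonded to S8. N2 carries the formal positive charge and S8 the formal negative one, so the two ends of the chain are C3 and S8. C3 has no hydrogen; its remaining bond goes to a benzene ring. That ring has a second substituent, a methyl carbonate group, attached through oxygen and standing meta to C3. None of the carbonate's atoms is labelled, and none of its bonds changes.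

Right partner: bromoacetylene, two carbons joined by a triple bond. C1 bears the bromine and C7 bears the hydrogen, one substituent on each. As drawn, C3 pairs with the bromine-bearing carbon and S8 with the hydrogen-bearing one.

Don't forget the other two bonds on the list: C3-N2 and C1-C7 are triple bonds on the left and ring bonds on the right. Neither is lost, and no atom leaves the molecule.

The product has a new five-membered ring made of one sulfur, one nitrogen and three carbons, and the formal charges are gone. In that ring, C3 bears the aryl group, C1 the bromine and C7 the hydrogen, with S8 between N2 and C7.

Both barriers are electronic energies in the gas phase, counted from the separated molecules, on geometries from B3LYP-D3(BJ)/def2-SVP. This step's barrier reads 13.3 kcal/mol at M06-2X/def2-TZVP and 10.8 kcal/mol at ωB97M-V/def2-TZVP, a move by -2.5 kcal/mol. Its class, 298 steps computed alike, has a median of -1.8 kcal/mol for that change, with eight of ten from -2.5 kcal/mol to -1.2 kcal/mol: this step lies at the lower edge of that span. For a next step of this class computed alike: add the class's median to the barrier at M06-2X/def2-TZVP and allow for 0.7 kcal/mol: so near the sum came to the barrier at ωB97M-V/def2-TZVP in eight of ten or more of these steps. Tried on this step: 11.5 kcal/mol expected, 10.8 kcal/mol found at ωB97M-V/def2-TZVP: off by 0.7 kcal/mol, inside the allowance.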